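Study note, starting with the groups at the reacting atoms, read off the drawing: `CN(C)[C:8](=[S:4])[O:9][CH2:2]/[CH:3]=[CH:1]/c1ccccc1F>>CN(C)[C:8]([S:4][C@@H:1](c1ccccc1F)[CH:3]=[CH2:2])=[O:9]`.

As drawn, from left to right, this step is a [3,3] rearrangement of an O-allylic thiono compound to the S-allylic thiolo compound, drawn as one step.

On the reactant side, C8 is the carbon of the thiocarbonyl group. It carries a dimethylamino group, and its other two partners are S4, joined by a double bond, and O9, joined by a single bond. O9 links to C2, a methylene carbon, which is bonded to C3. C3 and C1 are the two carbons of the alkene, each with one hydrogen, and C1 also bears the aromatic ring, a phenyl ring with fluorine on the carbon next to the point of attachment. Six atoms are involved in the bond changes, in a chain of S4, C8, O9, C2, C3 and C1. The two ends of that chain, S4 and C1, have no bond between them in the reactant.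

On the product side, S4-C1 is the new bond and O9-C2 is gone. C8-O9 rises to a double bond, S4-C8 drops to a single bond, C2-C3 rises to a double bond and C3-C1 drops to a single bond. O9 is now a carbonyl oxygen, with C8 as its one partner. S4 has two carbon partners, C8 and C1. C2 is the methylene end of a terminal alkene. C1 carries four different groups: hydrogen, the fluorinated aromatic ring, S4 and C3. The product is drawn as one enantiomer at C1.

The energies are electronic, in the gas phase; reaction energies are differences between the reactant and the product, each at its lowest located minimum; the geometries come from B3LYP-D3(BJ)/def2-SVP and stay the same at both levels.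

For this step the calculation gives a reaction energy of -5.7 kcal/mol at B3LYP-D3(BJ)/def2-SVP and of -8.2 kcal/mol at B3LYP-D3(BJ)/def2-TZVP; that is a shift of -2.5 kcal/mol.

Among the 367 steps counted for this class, the median shift is -2.3 kcal/mol, with eight of ten between -2.7 kcal/mol and -1.8 kcal/mol; this step is not among those counted; it lies inside that span.

For a further step of this class, take 2.3 kcal/mol off the value at B3LYP-D3(BJ)/def2-SVP, and the result estimates that step's reaction energy at B3LYP-D3(BJ)/def2-TZVP; 0.5 kcal/mol is the margin, as far as that span reaches from the median; what the margin covers is the shift's spread among the counted steps, not the error of either level.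

For this step the rule yields -5.7 kcal/mol less 2.3 kcal/mol, that is -8.0 kcal/mol; at B3LYP-D3(BJ)/def2-TZVP the calculation gives -8.2 kcal/mol, a gap of 0.2 kcal/mol, inside the margin; taken over unchanged, the value at B3LYP-D3(BJ)/def2-SVP would lie 2.5 kcal/mol from the one at B3LYP-D3(BJ)/def2-TZVP.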